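Start with the drawn molecules: `C1O[C-:10]1[NH+:1]=[CH2:8]` meets `C[CH3:11]` in the first reaction, and `C[CH:9]=[O:12]` meets `C=[C:7]=[C:3]=N` in the second reaction. The whole of the first reaction is drawn as `C1O[C-:10]1[NH+:1]=[CH2:8].C[CH3:11]>>C[CH2:11][CH2:8][NH:1][CH:10]1CO1`, and the whole of the second reaction as `C[CH:9]=[O:12].C=[C:7]=[C:3]=N>>[H]/N=[C:3]1\[O:12][CH:9](C)[C:7]1=C`.

I read a new substrate atom by atom, and the charged partner deserves that treatment. It contains a three-membered ring of two carbons and one oxygen. The ring carbon C10 carries a formal negative charge and bears no hydrogen. The other ring carbon is a plain methylene. C10 is bonded to N1, a nitrogen with a formal positive charge and one hydrogen of its own. N1 is doubly bonded to C8, a methylene end. The partner is ethane, with no functional group at all. One of its carbons is labelled C11, and H11 is one of the hydrogens on that carbon.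

Now the product side. C11 is bonded to C8, which puts a straight chain of three carbons on nitrogen, a propyl group. The former H11 sits on C10, and the three-membered ring is still there. N1 keeps its hydrogen and is now a neutral amine nitrogen, and the formal charges have gone. The bookkeeping is short. C10-H11 forms. C8-C11 forms. C11-H11 breaks. C8-N1 drops to a single bond. Put in a chemist's terms, the ethane is split across the carbon-nitrogen double bond unit: H11 goes to the ring carbon, and the ethyl group goes to the methylene end.

The second reaction uses neutral molecules throughout. Its carbonyl partner is acetaldehyde: C9 bears a methyl group and a hydrogen and is doubly bonded to O12. The other partner is a chain of four heavy atoms joined by three double bonds in a row: a methylene end, then C7, then C3, then a nitrogen with one hydrogen. In the product a four-membered ring has appeared, with C3, O12, C9 and C7 in that order round it. Outside the ring, C3 keeps its double bond to nitrogen, C7 keeps its double bond to the methylene carbon, and C9 keeps its methyl group and its hydrogen. C9-C7 forms and O12-C3 forms. C3-C7 drops to a single bond, and C9-O12 drops to a single bond. Every hydrogen stays on the atom that carried it at the start.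

The two schemes share some features. Each makes a new carbon-carbon bond, and each turns a double bond between carbon and a heteroatom into a single bond. They also part in plain ways. The first reaction starts with a ring and keeps it, while the second reaction builds a ring where none stood. Formal charges appear in the first reaction alone. Its other new bond goes to hydrogen, and the other new bond of the second reaction joins carbon to oxygen.

On the pairing of the two, one or more of the bonds that form or break in the first reaction end at a hydrogen atom, in the second reaction none does; both start from two molecules and end as one; the two are paired because their electronic barriers lie within 5.0 kcal/mol, their heavy atoms within three, they share no molecule and are not of one class.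

In the charged partner the hydrogens sit on the ring methylene, on N1 and on C8; in the ethane they sit on both carbons.

Each barrier is counted from the separated molecules; all stand at ωB97M-V/def2-TZVP on geometries from B3LYP-D3(BJ)/def2-SVP in the gas phase. Zero-point and thermal terms come from a frequency calculation at B3LYP-D3(BJ)/def2-SVP, at 298.15 K.

The first reaction's barrier in kcal/mol: electronic energy 26.7; with zero-point energy 24.9; enthalpy 24.4; free energy (harmonic, 1 atm) 34.6; free energy (low modes after Grimme, 1 M) 33.2.

For the second reaction, in kcal/mol: 25.6 in electronic energy, 26.9 with zero-point energy, 26.0 as an enthalpy, 38.8 as a free energy (harmonic, 1 atm), 37.0 as a free energy (low modes after Grimme, 1 M).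

Moving the standard state from 1 atm to 1 M lowers both free-energy barriers by 1.9 kcal/mol at 298.15 K (RT ln 24.46): in each reaction two molecules become one saddle point. The low modes' treatment after Grimme moves the first reaction's barrier by about +0.4 and the second's by about +0.2 kcal/mol in the last step, apart from the standard state.

The first reaction's barrier is the higher by 1.1 kcal/mol in electronic energy and the lower by 3.8 kcal/mol in free energy (low modes after Grimme, 1 M): the two have changed places. Zero-point energy changes the first reaction's barrier less the second's by -3.1, the step to enthalpy by +0.4, the step to free energy by -2.6 and the last step by +0.4 kcal/mol; a plus raises the first reaction's barrier against the second's. No other step moves the gap as far as zero-point energy does; in 57 of every 100 pairs of this kind (a hydrogen at the changing bonds in one reaction alone; both from two molecules to one) chosen as this one is, computed alike, in which one step leads at all, the same step leads. Zero-point energy shifts the first reaction's barrier by -1.8 and the second reaction's by +1.3 kcal/mol; the lower of the two steps is the first reaction's.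

On the drawing, C11-H11 is a bond of the ethane, at the carbon that the new bond to C8 reaches.

Counted off the drawings, the first reaction has eleven bonds to hydrogen at its start and the second seven. The first reaction has eleven modes above 2,500 cm-1 in the two separate molecules and ten at the saddle point; the second has seven and seven; in both the first count equals the number of bonds to hydrogen atoms; in the first reaction one bond to hydrogen breaks, C11-H11, and one such mode is missing at the saddle point; in the second reaction none breaks and none is missing. The first reaction's zero-point step has -4.6 from the modes above 2,500 cm-1 and +2.8 kcal/mol from all other modes together, the second's +0.4 and +0.9 kcal/mol: the part of the modes above 2,500 cm-1 is the lower in the first reaction. As in 67 of 100 pairs of this kind, the reaction with a hydrogen among the atoms whose bonds form or break has the lower zero-point step; this share is counted over all pairs of the kind, and asks only which zero-point step is the lower. In the first reaction one stretch of a bond to hydrogen, a mode above 2,500 cm-1, is there in the two separate molecules and not at the saddle point: that of the bond that breaks; its zero-point energy comes off the barrier; the modes above 2,500 cm-1 put 5.0 kcal/mol between the two zero-point steps, and all other modes together close 1.9 kcal/mol of that gap again.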